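`C[C:1](=[C:6](N)[C:5]1(N)C[CH2:7]1)[CH3:4]`

Which bonds change in this step, and how high is its barrier? The ring of six reacting atoms at the saddle point runs through H4, C7, C5, C6, C1 and C4 in the step `C[C:1](=[C:6](N)[C:5]1(N)C[CH2:7]1)[CH3:4]>>C[C:1](/[C:6](N)=[C:5](/N)C[CH3:7])=[CH2:4]`. Sorted by what happens to the bonds, this step stands with steps that start from one molecule, from two public data sets, recomputed at one level, in which likewise a carbon-hydrogen bond forms, a carbon-carbon bond breaks, a carbon-hydrogen bond breaks, two carbon-carbon single bonds become double bonds and a carbon-carbon double bond becomes a single bond. For the class it counts which bonds change and which of them share an atom, nothing else in the molecule; no member has more than 9 non-hydrogen atoms.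

The reactant is a neutral cyclopropane. Its ring carbon C5 bears an amino group and the alkenyl carbon C6. C7 is a methylene of the three-membered ring, bonded to C5 and to the unlabelled ring methylene. C6 bears a second amino group and stands in a double bond to C1. C1 carries two methyl groups: C4 is one of them, and H4 is a hydrogen on C4. In the step, the C4-H4 bond breaks and the C7-H4 bond forms. The C5-C7 bond breaks, which opens the three-membered ring. The C4-C1 bond rises to a double bond, the C6-C1 bond drops to a single bond, and the C5-C6 bond rises to a double bond. The product is an open-chain diene: C4 is now a terminal methylene, and C5 now bears an ethyl group that ends in C7 as a methyl group.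

Both barriers count from the minimum at the reactant end of the path, at B3LYP-D3(BJ)/def2-SVP in the gas phase, with geometries and harmonic frequencies of that level; in this class one molecule passes through the saddle point. A barrier with zero-point energy is the electronic barrier plus the change in the energy that vibrations retain at absolute zero. -3.3 kcal/mol: that is the correction of this step, whose barrier is 36.3 kcal/mol in electronic energy and 33.0 kcal/mol with zero-point energy. Over 30 counted steps of the class: a median correction of -4.6 kcal/mol, -5.7 kcal/mol to -3.9 kcal/mol for four in five; this step's correction lies over that range. On a further step of the class take 4.6 kcal/mol off the electronic barrier and keep a margin of 1.1 kcal/mol: that held in at least four of five counted steps. What the median correction gives here, 31.7 kcal/mol, misses the computed 33.0 kcal/mol by 1.3 kcal/mol: outside the margin. This step's electronic barrier is better taken from ωB97M-V/def2-TZVP, which on the same geometries gives 46.8 kcal/mol.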